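On seeing `C[N:5](C)Cc1cc(F)cc(F)c1.N#C[CH2:9][Br:8]>>C[N+:5](C)(Cc1cc(F)cc(F)c1)[CH2:9]C#N.[Br-:8]`, the forecaster thought of the amine nitrogen N5 as the attacker on the methylene carbon C9, with bromide as the group to leave.

The step drawn here, read from left to right, is a Menshutkin reaction (an amine with an alkyl halide).

Partner A is `C[N:5](C)Cc1cc(F)cc(F)c1`, which bears N5, and partner B is `N#C[CH2:9][Br:8]`, which bears Br8 and C9. In partner A, N5 bears two methyl groups and a benzyl group whose ring carries two fluorine atoms. In partner B, C9 bears the cyano group and Br8. Two bonds change: N5-C9 forms and C9-Br8 breaks. N5 ends with a formal positive charge, and Br8 leaves as bromide.

How high should the climb be? The forecaster reasoned that the two fluorine atoms would pull on the ring and make the nitrogen a slightly weaker nucleophile. It reasoned that the cyano group next to C9 would activate the electrophile, and it judged bromide a good leaving group. The forecaster assumed that the polar medium would ease the separation of charge. It expected a barrier below that of a simple alkyl bromide.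

How far should the two bonds reach at the saddle point? The forecaster reasoned that the cyano group would delay the breaking of C9-Br8, since the negative charge gathering on the carbon framework should spread out. It expected C9-Br8 to be clearly stretched from its equilibrium value. It pictured N5-C9 as still beyond its final length yet clearly engaged.

What should the transition state look like? The forecaster judged bond making and bond breaking to be comparably advanced, and it concluded that the transition state would be central.

Now the calculation, and first the bond that breaks. How long is C9-Br8 at the saddle point? The starting molecule has a C9-Br8 distance of 1.99 Å at the reactant end of the path. The optimised structure has a C9-Br8 distance of 2.41 Å at the transition state. The forecast of 2.45 Å for C9-Br8 is 0.04 Å longer than the calculated value and counts as a hit.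

What of the bond that forms? The product has an N5-C9 distance of 1.51 Å at the product end of the path. The saddle point shows an N5-C9 distance of 2.23 Å at the transition state. The forecast of 2.15 Å for N5-C9 is 0.08 Å shorter than the calculated value and counts as a hit.

Next come the electrons. Bond orders are Wiberg bond orders in the IAO basis and charges are IAO charges, at B3LYP-D3(BJ)/ma-def2-SVP (with p functions on hydrogen). The computed structure carries an N5-C9 bond order of 0.31 at the transition state and a C9-Br8 bond order of 0.52. N5-C9 has covered 31% of the way to its product bond order, and C9-Br8 has covered 46% of the way to its product bond order. On average the two forming and breaking bonds stand at 39% of their change in bond order. The blind forecast that the transition state would be central does not hold: this is an early transition state.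

Where has the charge gone? Partner A has given up 0.34 e of charge at the transition state, and partner B has taken up 0.34 e of charge at the transition state. Br8 starts with a charge of -0.07 e on Br8 at the reactant end of the path, and the saddle point gives it a charge of -0.48 e on Br8 at the transition state.

That leaves the energies. The level is ωB97M-V/def2-TZVP//B3LYP-D3(BJ)/ma-def2-SVP (with p functions on hydrogen) in a conductor-like polarizable continuum model of acetonitrile and the energies are given in electronic energy with zero-point energy, unless something else is named; a barrier is counted from the separated molecules; the geometries were optimised in that medium too.

Which pair of frontier orbitals lies closest across the two partners? The gap from the HOMO of partner A to the LUMO of partner B at B3LYP-D3(BJ)/ma-def2-SVP (with p functions on hydrogen), 4.2 eV, is smaller than the gap from the HOMO of partner B to the LUMO of partner A at B3LYP-D3(BJ)/ma-def2-SVP (with p functions on hydrogen), 7.4 eV.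

What does it cost to bring the partners into shape? The electronic distortion energy of partner A at B3LYP-D3(BJ)/ma-def2-SVP (with p functions on hydrogen) in a conductor-like polarizable continuum model of acetonitrile, 0.4 kcal/mol, is smaller than that of partner B, 19.7 kcal/mol. Set against that stands an electronic interaction energy of -17.1 kcal/mol between the two distorted partners at the transition state at B3LYP-D3(BJ)/ma-def2-SVP (with p functions on hydrogen) in a conductor-like polarizable continuum model of acetonitrile. The 0.4 kcal/mol of electronic energy to distort partner A, the 19.7 kcal/mol of electronic energy to distort partner B and the electronic interaction energy of -17.1 kcal/mol between them add up to the barrier of 3.0 kcal/mol in electronic energy above the separated molecules at B3LYP-D3(BJ)/ma-def2-SVP (with p functions on hydrogen) in a conductor-like polarizable continuum model of acetonitrile.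

And the step as a whole? The calculation assigns it a reaction energy of -13.9 kcal/mol in electronic energy with zero-point energy between the separate, relaxed molecules of the two sides at ωB97M-V/def2-TZVP//B3LYP-D3(BJ)/ma-def2-SVP (with p functions on hydrogen) in a conductor-like polarizable continuum model of acetonitrile.

How high is the climb, then? It comes out as a barrier in electronic energy with zero-point energy above the separated molecules at ωB97M-V/def2-TZVP//B3LYP-D3(BJ)/ma-def2-SVP (with p functions on hydrogen) in a conductor-like polarizable continuum model of acetonitrile that comes to 13.5 kcal/mol. The blind forecast of 17.0 kcal/mol for the barrier in electronic energy with zero-point energy above the separated molecules at ωB97M-V/def2-TZVP//B3LYP-D3(BJ)/ma-def2-SVP (with p functions on hydrogen) in a conductor-like polarizable continuum model of acetonitrile lies 3.5 kcal/mol over the calculated value.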